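`FC(F)(F)[C:6]#[N+:9][O-:2].COC(=O)[C:1]1=[CH:5]CCC1=O`

The ring of atoms in which the bonds change runs through C6, N9, O2, C1 and C5 in this reaction: `FC(F)(F)[C:6]#[N+:9][O-:2].COC(=O)[C:1]1=[CH:5]CCC1=O>>COC(=O)[C@:1]12C(=O)CC[C@H:5]1[C:6](C(F)(F)F)=[N:9][O:2]2`. Two molecules stand on the left. The first is `[O-:2][N+:9]#[C:6]C(F)(F)F`, in which C6 is triple-bonded to N9, N9 carries a formal positive charge, and O2, singly bonded to N9, carries a formal negative charge. The second is `COC(=O)[C:1]1=[CH:5]CCC1=O`, a cyclopentenone: a ring of five carbons that holds a ketone and one carbon-carbon double bond, C5-C1. On the right stands one neutral molecule, `COC(=O)[C@@]12ON=C(C(F)(F)F)[C@@H]1CCC2=O`, in which no formal charges remain. The step drawn here, read from left to right, is a 1,3-dipolar cycloaddition of a nitrile oxide to an alkene.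

The atoms at the two ends of the nitrile oxide are C6 and O2, and the atoms of the alkene are C1 and C5. Two new bonds form between the partners: C6-C5, a carbon-carbon bond, and O2-C1, a carbon-oxygen bond. Reading the two sides of the arrow, C6-N9 drops to a double bond and C5-C1 drops to a single bond. At the saddle point the reacting atoms form a ring of five atoms.

Now for what these atoms carry. C6 bears the trifluoromethyl group, which stays on C6 in the product. C1 bears the methyl ester group and is also bonded directly to the ketone carbon of the ring, so two carbonyl carbons sit on C1 and it has no hydrogen. C5 bears one hydrogen and is bonded to a ring methylene group. In the product, C1 holds four groups: O2, the ester carbon, the ketone carbon and C5. C5 holds C1, C6, the ring methylene and its hydrogen, and both atoms are drawn as stereocentres. The carbocycle keeps its five carbons. The second ring of the product runs through C1, O2, N9, C6 and C5.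

How far a bond has come means the share that it has made of its change in Wiberg bond order between the path's two ends; energies are electronic, at B3LYP-D3(BJ)/def2-SVP, in the gas phase, counted from the complex of the two partners. 13.4 kcal/mol up to the saddle point, -32.7 kcal/mol from end to end of the path. The saddle point in numbers: C6-C5 2.10 Å (bond order 0.34) and O2-C1 2.51 Å (bond order 0.15). At the saddle point the two forming bonds have come 26% of their way on the mean; its class, 1,461 steps computed alike, has a median of 26%, with eight of ten from 21% to 31%: this step lies inside that span. Of these steps the half with a reaction energy of -34.6 kcal/mol or under has its saddle points at a median of 24%, the other half at 29%: in this class the bonds have come less far at the saddle points of the more downhill steps; this step is of the less downhill half. Three classes, computed alike and ordered by their median reaction energies, each with that median and, behind it, the median of how far the bonds have come at its saddle points: this step's own class, 1,461 steps: -34.6 kcal/mol, 26%; 53 steps of the kind a [2+2] cycloaddition of a ketene with an alkene to a cyclobutanone: -28.4 kcal/mol, 41%; 158 steps of the kind a loss of carbon monoxide from a furan-2,3-dione to an alpha-oxoketene: +18.8 kcal/mol, 69%. In this step's class the bonds have come within 5 points of the class's median in eight of ten or more of the steps: so much to allow for on a next step of the class; less far the more downhill that next step is. B3LYP-D3(BJ)/def2-SVP puts this step's reaction energy too high: on the same geometries ωB97M-V/def2-TZVP gives -43.2 kcal/mol. At ωB97M-V/def2-TZVP the median reaction energy for this step's class would be about -45 kcal/mol in place of -34.6 kcal/mol.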